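`CO[C:7](=[CH2:5])[CH-:9][N+:6]#[C:4]c1cccc([N+](=O)[O-])c1`

The reactant carries its substituents at well-separated positions along one open chain. C4 bears an aryl ring with a nitro group and is joined by a triple bond to N6, which has a formal positive charge. N6 is bonded to C9, a carbon with one hydrogen and a formal negative charge. C9 is joined to C7, which bears a methoxy group and is doubly bonded to C5, a methylene end. The step as drawn is `CO[C:7](=[CH2:5])[CH-:9][N+:6]#[C:4]c1cccc([N+](=O)[O-])c1>>CO[C:7]1=[CH:9][N:6]=[C:4](c2cccc([N+](=O)[O-])c2)[CH2:5]1`.

As drawn, from left to right, this step is a 1,5-electrocyclisation of a C-vinyl nitrile ylide.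

The new bond is C4-C5, which joins the two ends of the chain. In the same step, C7-C5 drops to a single bond and C9-C7 rises to a double bond, while C4-N6 goes from triple to double as drawn. The product as drawn holds a five-membered ring with one nitrogen, and the methoxy group stays on C7.

The saddle point and the minima on both sides were optimised at B3LYP-D3(BJ)/def2-SVP, and every other level is a single point on those structures. How high is the barrier at each level, and what does each change of level do to it?

The setting, unless another is named: electronic energy, B3LYP-D3(BJ)/def2-SVP, the gas phase, with a barrier measured from the reactant at its lowest located minimum.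

With the basis set as the one change, from B3LYP-D3(BJ)/def2-SVP to B3LYP-D3(BJ)/6-31G(d)//B3LYP-D3(BJ)/def2-SVP the barrier, counted from the reactant at its lowest located minimum, falls by 1.9 kcal/mol; both barriers are in electronic energy in the gas phase. A change of functional and basis set at once comes next, and from B3LYP-D3(BJ)/def2-SVP to M06-2X/def2-TZVP//B3LYP-D3(BJ)/def2-SVP the barrier, counted from the reactant at its lowest located minimum, moves by 0.5 kcal/mol: the two values count as about the same; both barriers are in electronic energy in the gas phase. A second change of that kind gives this: from B3LYP-D3(BJ)/def2-SVP to PBE0-D3(BJ)/def2-TZVP//B3LYP-D3(BJ)/def2-SVP the barrier, counted from the reactant at its lowest located minimum, falls by 2.0 kcal/mol; both barriers are in electronic energy in the gas phase. With the basis set of the geometry's own level kept and the functional changed, from B3LYP-D3(BJ)/def2-SVP to ωB97X-D/def2-SVP//B3LYP-D3(BJ)/def2-SVP the barrier, counted from the reactant at its lowest located minimum, moves by 0.1 kcal/mol: the two values count as about the same; both barriers are in electronic energy in the gas phase.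

Now the barriers themselves. For this saddle point, keeping the structures of the saddle point and of the minima on both sides as B3LYP-D3(BJ)/def2-SVP gave them, the barrier in electronic energy above the reactant at its lowest located minimum in the gas phase is 14.2 kcal/mol at B3LYP-D3(BJ)/def2-SVP, 12.3 kcal/mol at B3LYP-D3(BJ)/6-31G(d), 14.7 kcal/mol at M06-2X/def2-TZVP, 12.2 kcal/mol at PBE0-D3(BJ)/def2-TZVP and 14.1 kcal/mol at ωB97X-D/def2-SVP.

What remains is the energy of the whole step, from the open chain to the ring. The calculation arrives at a reaction energy of -42.3 kcal/mol at B3LYP-D3(BJ)/def2-SVP in the gas phase, in electronic energy, between the reactant and the product, each at its lowest located minimum. Next comes a reaction energy of -44.6 kcal/mol at B3LYP-D3(BJ)/6-31G(d)//B3LYP-D3(BJ)/def2-SVP in the gas phase, in electronic energy, between the reactant and the product, each at its lowest located minimum. For the ring closure there is then a reaction energy of -46.6 kcal/mol at M06-2X/def2-TZVP//B3LYP-D3(BJ)/def2-SVP in the gas phase, in electronic energy, between the reactant and the product, each at its lowest located minimum. The step also carries a reaction energy of -48.3 kcal/mol at PBE0-D3(BJ)/def2-TZVP//B3LYP-D3(BJ)/def2-SVP in the gas phase, in electronic energy, between the reactant and the product, each at its lowest located minimum. The remaining level yields a reaction energy of -49.8 kcal/mol at ωB97X-D/def2-SVP//B3LYP-D3(BJ)/def2-SVP in the gas phase, in electronic energy, between the reactant and the product, each at its lowest located minimum.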